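The bonds to be made and broken in `C/[C:1]([CH:9]=O)=[C:6](\O)[C:2]#N>>C[C:1]#[C:6]O.N#[C:2][CH:9]=O` are three: C9-C2 forms, while C6-C2 and C1-C9 break. Steps of two public data sets, computed anew, with the same pattern of forming, breaking and order-changing bonds between the same elements make up its class. The reactant `C/[C:1]([CH:9]=O)=[C:6](\O)[C:2]#N` is an enol with four substituents on its carbon-carbon double bond, the bond between C1 and C6, and no hydrogen on either of these carbons. C1 bears a methyl group and a formyl group, whose carbon is C9, with its hydrogen and its doubly bonded oxygen. C6 bears a hydroxyl group and a cyano group, whose carbon is C2, triply bonded to nitrogen. As drawn, the methyl and hydroxyl groups stand on one side of the double bond and the formyl and cyano groups on the other, so C9 and C2 stand on the same side. Each breaking bond joins an alkene carbon to the carbon of a substituent: C1-C9 ties the formyl group to C1, and C6-C2 ties the cyano group to C6. The forming bond C9-C2 joins these two substituent carbons to each other. The formyl group keeps its hydrogen and oxygen, the cyano group keeps its nitrogen, and the hydroxyl hydrogen stays on its oxygen, so no hydrogen changes its atom. At the saddle point the reacting atoms C1, C6, C2 and C9 form a ring of four atoms. One molecule gives two. In the ynol `C[C:1]#[C:6]O`, C6-C1 rises to a triple bond, with the methyl group on C1 and the hydroxyl group on C6. In formyl cyanide, `N#[C:2][CH:9]=O`, the new C9-C2 bond links the formyl carbon directly to the cyano carbon. Barriers from the minimum at the reactant end of the path, in electronic energy, in the gas phase, on geometries optimised at B3LYP-D3(BJ)/def2-SVP. This step's barrier is 96.1 kcal/mol at M06-2X/def2-TZVP and 95.7 kcal/mol at ωB97M-V/def2-TZVP: it moves by -0.4 kcal/mol. In its class, 64 steps computed alike, the same change comes to -0.1 kcal/mol in the median and to between -2.3 kcal/mol and +1.7 kcal/mol in eight of ten: this step lies inside that span. A small median move, -0.1 kcal/mol: what counts on a next step of this class computed alike is the allowance, 2.2 kcal/mol around the barrier at M06-2X/def2-TZVP with the median added: it held in eight of ten or more of these steps. For this step the sum is 96.0 kcal/mol and the barrier at ωB97M-V/def2-TZVP 95.7 kcal/mol: 0.3 kcal/mol apart, within the allowance; with nothing added the two barriers lie 0.4 kcal/mol apart; this step is itself among the 64 steps counted.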